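`C/[C:6](N)=[C:5](/C)N[CH:2]=[O:3]`

Start with the groups you can read off the drawing: C6 carries an amino group and a methyl group, C5 carries a methyl group and a nitrogen, and that nitrogen carries a formyl group, in which C2 bears one hydrogen and a double bond to O3: `C/[C:6](N)=[C:5](/C)N[CH:2]=[O:3]>>C[C:6]1(N)[O:3][CH:2]2N[C:5]21C`. In this step, as in every member of its class, a carbon-carbon bond forms, a carbon-oxygen bond forms, a carbon-carbon double bond becomes a single bond and a carbon-oxygen double bond becomes a single bond; the members are steps that start from one molecule, all from a public data set and recomputed here. The class takes in which changing bonds share an atom and leaves out all else in a structure; in size the members go up to 9 non-hydrogen atoms. What is the reactant, then? It is an open-chain formamide whose nitrogen stands on C5, and the double bond C5-C6 bears no hydrogen. Which atoms meet? C5 meets the formyl carbon, and the new bond C5-C2 forms. C6 meets the formyl oxygen, and the new bond C6-O3 forms. C5-C6 drops to a single bond, and C2-O3 drops to a single bond. At the saddle point the reacting atoms form a ring of four atoms. And what is new in the product? It has two rings, a three-membered ring of C2, C5 and the nitrogen and a four-membered ring of C2, C5, C6 and O3, and you will see that they share the bond C5-C2. O3 is now an ether oxygen between C2 and C6, and the nitrogen links C2 and C5 as a ring member. Geometries from B3LYP-D3(BJ)/def2-SVP; on them electronic energies in the gas phase, barriers from the minimum at the reactant end of the path. At M06-2X/def2-TZVP this step's barrier is 65.7 kcal/mol, at ωB97M-V/def2-TZVP 63.9 kcal/mol: a move by -1.8 kcal/mol. Its class, 118 steps computed alike, has a median of -1.8 kcal/mol for that change, with eight of ten from -2.7 kcal/mol to -0.7 kcal/mol: this step lies inside that span. What to allow for on a next step of this class computed alike: 1.1 kcal/mol around the barrier at M06-2X/def2-TZVP with the class's median added, as in eight of ten or more of these steps. Two distances for this step: 1.8 kcal/mol between its barriers at M06-2X/def2-TZVP and at ωB97M-V/def2-TZVP as they stand, 0.0 kcal/mol once the median is added (63.9 kcal/mol): the latter is within the allowance. This step is one of the 118 steps counted.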